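`[H]/N=[C:5](/N[O:7][CH3:9])[N:6](C)N`

Two bonds carry this step: C9-O7 breaks and C9-N6 forms. In the reactant `[H]/N=[C:5](/N[O:7][CH3:9])[N:6](C)N` the methyl carbon C9 is bonded to O7, and O7 is joined through a nitrogen atom to the central carbon C5. N6 is bonded to the same C5 and bears a methyl group and an amino group of its own. The methyl group therefore passes from oxygen to nitrogen within one molecule, between two atoms that both hang on the C5 framework. In the product `[H]/N=[C:5](/N[O-:7])[N+:6](C)(N)[CH3:9]` N6 holds four substituents and a formal positive charge, while O7 is left with a formal negative charge. A neutral molecule has become a species with separated formal charges, and all other drawn connections stay as they were.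

The saddle point and the minima on both sides of it were optimised at B3LYP-D3(BJ)/def2-SVP in the gas phase, and the other levels were applied as single points to these structures. How high is the barrier for the methyl transfer at each level? What does each level give for the energy of the charge-separated product relative to the reactant? By what amount does each single-point barrier differ from that of the geometry's own level?

A convention comes before the energies: unless something else is named, an energy here is an electronic energy at B3LYP-D3(BJ)/def2-SVP in the gas phase, and a barrier is counted from the minimum at the reactant end of the path. For the transfer of C9, keeping the structures of the saddle point and of the minima on both sides as B3LYP-D3(BJ)/def2-SVP gave them, the barrier in electronic energy above the minimum at the reactant end of the path in the gas phase is 69.0 kcal/mol at B3LYP-D3(BJ)/def2-SVP, 76.0 kcal/mol at M06-2X/def2-TZVP and 73.2 kcal/mol at ωB97M-V/def2-TZVP.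

The reaction energies are taken in the same sequence of levels. The optimisation level yields a reaction energy in electronic energy between the minima at the two ends of the path at B3LYP-D3(BJ)/def2-SVP in the gas phase that comes to 33.3 kcal/mol. The next level has a reaction energy in electronic energy between the minima at the two ends of the path at M06-2X/def2-TZVP//B3LYP-D3(BJ)/def2-SVP in the gas phase that comes to 33.4 kcal/mol. The remaining level returns a reaction energy in electronic energy between the minima at the two ends of the path at ωB97M-V/def2-TZVP//B3LYP-D3(BJ)/def2-SVP in the gas phase that comes to 33.4 kcal/mol.

The shifts against the geometry's own level remain. For the one single point, in electronic energy in the gas phase, the change from B3LYP-D3(BJ)/def2-SVP to M06-2X/def2-TZVP//B3LYP-D3(BJ)/def2-SVP raises the barrier, counted from the minimum at the reactant end of the path, by 7.0 kcal/mol. For the other, in electronic energy in the gas phase, the change from B3LYP-D3(BJ)/def2-SVP to ωB97M-V/def2-TZVP//B3LYP-D3(BJ)/def2-SVP raises the barrier, counted from the minimum at the reactant end of the path, by 4.2 kcal/mol.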